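`CC(=O)c1ccc([CH2:2][S:9][S@@:4](C)=[O:1])cc1`

A methylene carbon, C2, stands between a benzene ring and the sulfur S9, and the ring carries an acetyl group in the para position to that carbon. S9 is bonded to a second sulfur, S4, a stereocentre as drawn, which bears a methyl group and the oxygen O1. The step is drawn as `CC(=O)c1ccc([CH2:2][S:9][S@@:4](C)=[O:1])cc1>>CC(=O)c1ccc([CH:2]=[S:9])cc1.C[S:4][OH:1]`. As drawn, from left to right, this step is a syn elimination of a thiosulfinate over five centres, giving a thiocarbonyl compound and a sulfenic acid.

The hydrogen H2 is one of the two on C2, and O1 is doubly bonded to S4 in the reactant. The bond H2-C2 breaks and H2-O1 forms, placing this hydrogen on the oxygen. S9-S4 breaks, and the one molecule becomes two. At the saddle point, the reacting atoms H2, C2, S9, S4 and O1 form a ring of five atoms. C2-S9 rises to a double bond: C2 now bears one hydrogen and the benzene ring, and S9 is a terminal thiocarbonyl sulfur. S4-O1 drops to a single bond: S4 now bears the methyl group and the hydroxyl oxygen O1.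

On geometries from B3LYP-D3(BJ)/def2-SVP throughout: electronic energies in the gas phase, with barriers from the reactant at its lowest located minimum. This step's barrier is 13.0 kcal/mol at B3LYP/def2-SVP and 14.9 kcal/mol at B3LYP-D3(BJ)/def2-SVP: it moves by +1.9 kcal/mol. The moves of 96 steps computed alike in its class have the median +0.7 kcal/mol; eight of ten moves range from +0.1 kcal/mol to +1.9 kcal/mol: this step lies at the upper edge of that span. Here the allowance outweighs the class's median move, +0.7 kcal/mol; take what B3LYP/def2-SVP gives for the barrier of a next step computed alike, add the class's median, and the result estimates the B3LYP-D3(BJ)/def2-SVP barrier within an allowance of 1.2 kcal/mol: in eight of ten cases or more a counted step stayed within the allowance. With no median added, this step's two barriers, 13.0 kcal/mol and 14.9 kcal/mol, are 1.9 kcal/mol apart; the sum with the median is 13.7 kcal/mol, 1.2 kcal/mol the distance left: within the allowance. This step is itself among the 96 steps counted. A basis as small as def2-SVP describes oxidised sulfur poorly. This step's barrier is better taken from ωB97M-V/def2-TZVP, which on the same geometries gives 25.4 kcal/mol.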